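`Clc1cccc([N:8]=[N+:1]=[N-:2])c1.C/[CH:5]=[CH:7]\C=O`

The ring of five atoms in which the bonds change runs through N8, N1, N2, C7 and C5, and the reaction that closes it is `Clc1cccc([N:8]=[N+:1]=[N-:2])c1.C/[CH:5]=[CH:7]\C=O>>C[C@H:5]1[N:8](c2cccc(Cl)c2)[N:1]=[N:2][C@H:7]1C=O`. As drawn, from left to right, this step is a 1,3-dipolar cycloaddition of an azide to an alkene. Partner A is `[N-:2]=[N+:1]=[N:8]c1cccc(Cl)c1`, which bears N1, N2 and N8, and partner B is `C/[CH:5]=[CH:7]\C=O`, which bears C5 and C7. Partner A offers the two ends of its nitrogen chain, N8 and N2, with N1 in the middle; partner B offers the two carbons of its double bond. N8 carries the chlorophenyl ring, and N2 carries no group. C5 carries a methyl group, and C7 carries the aldehyde group. In the drawn product, N8-C5 forms, N2-C7 forms, C5-C7 drops to a single bond and N8-N1 drops to a single bond, while a double bond stands between N1 and N2. Neither partner is alike at its two ends. How far has each new bond come at the transition state? Which partner gives electrons, and what does it cost to bend each partner into shape?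

Charges are IAO charges and bond orders are Wiberg bond orders in the IAO basis, at B3LYP-D3(BJ)/def2-SVP. For the new bonds, the saddle point has 2.08 Å for N8-C5 and 2.18 Å for N2-C7 at the transition state. In bond order, the bond order of N8-C5 at the transition state, 0.37, and that of N2-C7, 0.34, are about the same. Measured along the whole path, N8-C5 has made 39% of its change in bond order at the transition state, and N2-C7 has made 35% of its change in bond order. N8-C5 and N2-C7 are about equally far along at the transition state. The bonds already present in the partners show a bond order of 1.42 for C5-C7 at the transition state, a bond order of 1.37 for N8-N1 and a bond order of 2.11 for N2-N1. The carbonyl group on C7 is s-cis in this structure, with its oxygen on the same side of its bond to C7 as the double bond C5-C7. Where does this point lie between reactant and product? The transition state is early, and the path has a single stage.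

Now the flow of electrons, beginning with the frontier orbitals of the separate partners. The gap from the HOMO of partner B to the LUMO of partner A at B3LYP-D3(BJ)/def2-SVP, 5.5 eV, is larger than the gap from the HOMO of partner A to the LUMO of partner B at B3LYP-D3(BJ)/def2-SVP, 4.7 eV. The charges of the two partners give the direction at the saddle point: partner B has given up 0.03 e of charge at the transition state, and partner A has taken up 0.03 e of charge at the transition state.

Energies come next. What follows is free energy (low modes after Grimme, 1 atm) at ωB97M-V/def2-TZVP on geometries from B3LYP-D3(BJ)/def2-SVP in the gas phase, with each barrier counted from the complex of the two partners, wherever nothing else is named. How high is the climb to the transition state? The calculation gives a barrier that comes to 24.2 kcal/mol above the complex of the two partners, in free energy (low modes after Grimme, 1 atm) at ωB97M-V/def2-TZVP//B3LYP-D3(BJ)/def2-SVP in the gas phase. What is the price of bending the partners? The electronic distortion energy of partner B at B3LYP-D3(BJ)/def2-SVP in the gas phase, 7.7 kcal/mol, is smaller than that of partner A, 21.4 kcal/mol. Against these costs stands an electronic interaction energy of -17.9 kcal/mol between the two distorted partners at the transition state at B3LYP-D3(BJ)/def2-SVP in the gas phase. Where does the step end? Its end point comes with a reaction energy of -17.2 kcal/mol between the minima at the two ends of the path, in free energy (low modes after Grimme, 1 atm) at ωB97M-V/def2-TZVP//B3LYP-D3(BJ)/def2-SVP in the gas phase.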